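Start with the groups at the reacting atoms of the ketone on the left, `FC(F)(F)[C:7]1=[C:4](c2ccccc2Cl)[CH2:1][C:2](=[O:3])[CH2:6]1`. You see C2 carrying the carbonyl oxygen O3, with a methylene carbon on either side of it, C1 and C6, each with two hydrogens. And one bond further out? There stand C4, which bears an ortho-chlorophenyl ring, and C7, which bears a trifluoromethyl group; neither of these two carbons has a hydrogen. The right side holds two molecules, `[O+:3]#[C-:2]` and the diene `FC(F)(F)[C:7]([C:4](c1ccccc1Cl)=[CH2:1])=[CH2:6]`. The step drawn here, read from left to right, is a cheletropic loss of carbon monoxide from a cyclic ketone to a diene.

What kind of molecule do you have on the left? A single cyclic ketone with five ring atoms, all of them carbon, and one double bond in the ring. Which bonds are gone on the right? C1-C2 breaks and C6-C2 breaks, and C2 leaves with O3 as a molecule of two atoms. Is any bond new between atoms that were apart on the left? None is: each pair bonded on the right is bonded on the left as well. What differs is the bond type along the carbon chain. C1-C4 rises to a double bond, C7-C6 rises to a double bond, and C4-C7 drops to a single bond. The open chain runs C1, C4, C7, C6, with C1 and C6 as its methylene ends. And C2-O3? You read a double bond on the left and a triple bond on the right, with a formal negative charge on C2 and a formal positive charge on O3.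

A reaction energy is the difference between the separate, relaxed molecules of the two sides; electronic energies in the gas phase are used throughout; one set of geometries, optimised at B3LYP-D3(BJ)/def2-SVP, serves both levels. This step's reaction energy is 29.7 kcal/mol at B3LYP/def2-SVP and 32.3 kcal/mol at B3LYP-D3(BJ)/def2-SVP; the shift is +2.6 kcal/mol. In this class, with 454 steps counted, the shift has a median of +3.7 kcal/mol, eight of ten from +2.7 kcal/mol to +4.2 kcal/mol; among those counted, this step lies under that span. With a further step of this class in hand, add 3.7 kcal/mol to its reaction energy at B3LYP/def2-SVP to estimate the one at B3LYP-D3(BJ)/def2-SVP, allowing 1.0 kcal/mol, that span's farthest reach from its median; the margin is on the shift between the two levels alone, not on how accurate either level is. Worked on this step, 29.7 kcal/mol plus 3.7 kcal/mol makes 33.4 kcal/mol; the calculation at B3LYP-D3(BJ)/def2-SVP has 32.3 kcal/mol, a gap of 1.1 kcal/mol, outside the margin. On the same geometries the more reliable ωB97M-V/def2-TZVP gives this step a reaction energy of +26.0 kcal/mol.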